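`O=[C:5]1[CH:1]=[C:9](c2ccccc2)[C@@H:7]1Oc1ccccc1`

A: Start with what hangs on the four-membered ring. C5 carries the carbonyl oxygen. C7 sits next to it and bears a phenoxy group and one hydrogen. C9 bears a phenyl group and is bonded to C7 on one side and to C1 on the other. C1 has one hydrogen and is also bonded to C5, and C1-C9 is the ring double bond.

B: And the step as drawn?

A: From left to right it runs `O=[C:5]1[CH:1]=[C:9](c2ccccc2)[C@@H:7]1Oc1ccccc1>>O=[C:5]=[CH:1]/[C:9](c1ccccc1)=[CH:7]/Oc1ccccc1`.

A: As drawn, from left to right, this step is an electrocyclic ring opening of a cyclobutenone to a vinylketene.

B: Which bonds change in that drawing?

A: C5-C7 breaks. C5-C1 rises to a double bond, C9-C7 rises to a double bond, and C1-C9 drops to a single bond.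

B: So the phenoxy group stands on one end of the breaking bond?

A: Yes, on C7. The phenyl group sits on C9, the neighbouring atom.

B: What would one look for from the structures alone?

A: The forecaster reasoned that opening the four-membered ring would be the main driving force. It reasoned that the phenoxy lone pair on C7 would feed the developing pi system and lower the barrier. The phenyl on C9 should stabilise the transition state, and the carbonyl should accept electron density. The forecaster concluded that these pushes should keep the barrier down. The forecaster judged that the ring should give up its energy gradually along the twist, so the transition state should sit midway between the two ends. The forecaster pictured one continuous conrotatory opening with no intermediate, so the path should run through its single transition state in one stage.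

B: Then let us walk it. What do we follow?

A: The breaking bond. Energies are given in electronic energy at B3LYP-D3(BJ)/def2-SVP in the gas phase, unless something else is named, and a barrier is counted from the minimum at the reactant end of the path. The charges are IAO charges and the bond orders are of Wiberg's kind, in the IAO basis. Take C5-C7: 25% into the stretch of the path in which the bonds change, the electronic energy at B3LYP-D3(BJ)/def2-SVP in the gas phase stands at 10.6 kcal/mol above the minimum at the reactant end of the path; C5-C7 is 1.72 Å long (bond order 0.79).

B: Where does the transition state lie?

A: The transition state lies at 62% of the stretch of the path in which the bonds change.

B: How high is that saddle point?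

A: The calculation gives a barrier in electronic energy above the minimum at the reactant end of the path at B3LYP-D3(BJ)/def2-SVP in the gas phase that comes to 20.5 kcal/mol. Beside it stands a barrier in electronic energy above the minimum at the reactant end of the path at ωB97M-V/def2-TZVP//B3LYP-D3(BJ)/def2-SVP in the gas phase that comes to 24.1 kcal/mol. The blind forecast of 24.0 kcal/mol for the barrier in electronic energy above the minimum at the reactant end of the path at B3LYP-D3(BJ)/def2-SVP in the gas phase was 3.5 kcal/mol too high.

B: And its place on the path?

A: For that place, the blind forecast that the transition state would be central holds: judged by how far the bond changes have come, the transition state is central. The forecast that the path would run in one stage holds: along the path the bonds change in one stage.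

B: What does C5-C7 look like on the far side of the saddle point?

A: 98% into the stretch of the path in which the bonds change, the electronic energy at B3LYP-D3(BJ)/def2-SVP in the gas phase stands at 11.0 kcal/mol above the minimum at the reactant end of the path; C5-C7 is 2.50 Å long (bond order 0.09). The point at 98% of that stretch is not the path's end: its energy stands 10.1 kcal/mol above the minimum at the product end of the path. The step comes with a 0.9 kcal/mol reaction energy in electronic energy between the minima at the two ends of the path at B3LYP-D3(BJ)/def2-SVP in the gas phase.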